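`[cH:6]1[cH:3][n:5][n:8][cH:2][n:4]1.C1CC1[CH:11]=[CH2:9]`

Two bonds have to be made, C3-C9 and C2-C11, in the reaction `[cH:6]1[cH:3][n:5][n:8][cH:2][n:4]1.C1CC1[CH:11]=[CH2:9]>>C1CC1[C@H:11]1[C@H:2]2[N:8]=[N:5][C@H:3]([CH:6]=[N:4]2)[CH2:9]1`. Nothing has to break outright: the remaining changes are all changes of bond order, and each of them can be read off the drawing. Start with the ring partner, `[cH:6]1[cH:3][n:5][n:8][cH:2][n:4]1`, a six-membered ring of three nitrogens and three carbons. Walk round it: C6, C3, N5, N8, C2, N4 and back to C6. N5 and N8 are neighbours, and N4 stands alone between C2 and C6. C2 and C3 lie opposite each other across the ring, with N5 and N8 on one side and C6 and N4 on the other. Those two carbons are where the new bonds land. The other partner, `[CH2:9]=[CH:11]C1CC1`, is an alkene carrying a cyclopropyl group: C9 is the methylene end, and C11 is the end bearing the three-membered ring. So C9 goes to C3 and C11 goes to C2. The cyclopropyl group comes through unchanged and stays on C11.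

Now the bookkeeping. C9-C11 drops to a single bond. In the ring, C3-N5, N8-C2, C6-C3 and C2-N4 each drop to a single bond, while N5-N8 rises to a double bond and C6-N4 rises to a double bond. The product, `[CH:6]1=[N:4][C@@H:2]2[N:8]=[N:5][C@H:3]1[CH2:9][C@H:11]2C1CC1`, has C2 and C3 as bridgeheads, each carrying one hydrogen, joined by three two-atom bridges: N8 and N5 with their double bond, N4 and C6 with theirs, and C11 and C9, now saturated. All three nitrogens stay in the product as drawn.

No structure was relaxed in a solvent: each number there rests on single points at the gas-phase geometries and is set against the gas phase; energies are electronic, at B3LYP-D3(BJ)/def2-SVP, the barrier counted from the complex of the two partners; 0.5 kcal/mol or less counts as about the same. For the step as drawn, the calculation finds a barrier of 21.7 kcal/mol in the gas phase. At that saddle point, C3-C9 and C2-C11 are the bonds being made. In acetonitrile the conductor-like model lowers the barrier by 1.0 kcal/mol and SMD lowers it by 0.3 kcal/mol: the second counts as about the same as in the gas phase. In toluene the conductor-like model lowers the barrier by 0.5 kcal/mol and SMD raises it by 0.5 kcal/mol: both count as about the same as in the gas phase. Between the two solvents in the conductor-like model the barrier differs by 0.5 kcal/mol, which counts as about the same. The charges are IAO charges. The labelled atoms are the atoms of the ring of `[cH:6]1[cH:3][n:5][n:8][cH:2][n:4]1`, namely C2, C3, C6, N4, N5 and N8, and the alkene carbons C9 and C11; at them C3-C9 and C2-C11 form, C9-C11, C3-N5, N8-C2, C6-C3 and C2-N4 each drop to a single bond, and N5-N8 and C6-N4 each rise to a double bond. The labelled atoms bear about as much charge, whatever its sign, at the transition state as at the reactant end of the path. In every 100 steps computed alike whose labelled atoms bear about as much charge, signs aside, at the transition state, acetonitrile in the conductor-like model lowers the barrier in 55, raises it in 12 and leaves it about the same in 33: this step belongs to the 55 with the lower barrier; in SMD acetonitrile leaves this step's barrier about the same.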